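The bonds to be made and broken can be read off the labels of `C[C:1](=O)[C@:5]1(C)[CH:3]=[CH:8][C:9](C(F)(F)F)=[CH:4]1>>C[C:1](=O)[C@@H:4]1[C:5](C)=[CH:3][CH:8]=[C:9]1C(F)(F)F`: C1-C4 forms and C1-C5 breaks. As drawn, from left to right, this step is a [1,5]-sigmatropic shift of an acyl group around a cyclopentadiene ring.

The reactant is a five-membered carbon ring with two double bonds in the ring and one ring carbon that carries no hydrogen and has four carbon neighbours. That carbon is C5. It holds a methyl group and an acetyl group, whose carbonyl carbon is C1, and its two ring neighbours are C3 and C4. As drawn, C5 is a stereocentre. Going round the ring from C5, C3 is double-bonded to C8, C8 is singly bonded to C9, and C9 is double-bonded to C4. C9 carries the trifluoromethyl group, while C3, C8 and C4 each carry one hydrogen.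

The acetyl group leaves C5 for C4, its neighbour in the ring. C1 is bonded to its oxygen and its methyl group on both sides of the arrow; the one partner that changes is the ring carbon. The double bonds of the ring change places as well: C5-C3 rises to a double bond, C8-C3 drops to a single bond, C9-C8 rises to a double bond and C4-C9 drops to a single bond.

New in the product is the C1-C4 bond: C4 now bears the acetyl group beside its hydrogen and is the stereocentre as drawn, while C5 bears the methyl group alone.

Gas phase, electronic energies, barriers from the reactant at its lowest located minimum; the geometries come from B3LYP-D3(BJ)/def2-SVP. 24.4 kcal/mol at B3LYP-D3(BJ)/def2-SVP, 27.4 kcal/mol at ωB97M-V/def2-TZVP: this step's barrier moves by +3.0 kcal/mol between the two. Eight of ten of the 136 steps of its class computed alike show a move between 0.0 kcal/mol and +3.3 kcal/mol, with a median of +2.2 kcal/mol: this step lies inside that span. In eight of ten or more of these steps the class's median, added to the barrier at B3LYP-D3(BJ)/def2-SVP, gave the barrier at ωB97M-V/def2-TZVP to within 2.2 kcal/mol: on a next step of the class computed alike allow for that much. This step's own sum, 26.6 kcal/mol, misses its barrier at ωB97M-V/def2-TZVP by 0.8 kcal/mol: within the allowance; with nothing added the two barriers lie 3.0 kcal/mol apart; this step is one of the 136 steps counted.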